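`C[N@H+:1](c1cccc(Cl)c1)[BH3-:4].[CH2:3]=[O:7]`

What does exchanging the 3-chlorophenyl group on N1 for a 2-methoxyphenyl group do to the transfer of two hydrogens from an amine-borane to formaldehyde?

The 3-chlorophenyl member is drawn as `C[N@H+:1](c1cccc(Cl)c1)[BH3-:4].[CH2:3]=[O:7]>>C[N:1](c1cccc(Cl)c1)[BH2:4].[CH3:3][OH:7]`, and the 2-methoxyphenyl member as `COc1ccccc1[N@H+:1](C)[BH3-:4].[CH2:3]=[O:7]>>COc1ccccc1[N:1](C)[BH2:4].[CH3:3][OH:7]`. In both reactants N1 carries a methyl group, an aryl ring, H1 and B4, and B4 carries H4 and two further hydrogens. N1 is drawn with a positive formal charge and B4 with a negative one. The drawn reaction moves H1 from N1 to O7 and H4 from B4 to C3. H1-O7 and H4-C3 form, while H1-N1 and B4-H4 break. The group that varies therefore sits directly on a reacting atom. Its substituent stands further off: the chlorine at the meta position of the ring, the methoxy group at the ortho position.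

The forecaster reasoned that an electron-poor ring would help H1 leave N1 and that an electron-rich nitrogen would help H4 leave B4. It reasoned that the hydride half should count for more. The forecaster expected the meta chlorine to deplete N1. The forecaster expected the ortho methoxy group to twist the ring out of the nitrogen plane and to leave more density for boron. The forecaster concluded that the 2-methoxyphenyl member would have the lower barrier, and it guessed a figure for the gap.

Energies are given in electronic energy at ωB97M-V/def2-TZVP//B3LYP-D3(BJ)/def2-SVP in the gas phase and a barrier is counted from the separated molecules, unless something else is named. The blind forecast that the 2-methoxyphenyl member would have the lower barrier does not hold: the barrier in electronic energy above the separated molecules at ωB97M-V/def2-TZVP//B3LYP-D3(BJ)/def2-SVP in the gas phase for the 3-chlorophenyl member, 2.6 kcal/mol, is lower than that for the 2-methoxyphenyl member, 4.2 kcal/mol. On the size of the gap, the blind forecast of 1.5 kcal/mol for the gap by which the 2-methoxyphenyl member would lie below the other, both barriers taken in electronic energy above the separated molecules at ωB97M-V/def2-TZVP//B3LYP-D3(BJ)/def2-SVP in the gas phase, came out 3.1 kcal/mol too large. Stated as one difference, the barrier in electronic energy above the separated molecules at ωB97M-V/def2-TZVP//B3LYP-D3(BJ)/def2-SVP in the gas phase of the 3-chlorophenyl member lies 1.6 kcal/mol below that of the 2-methoxyphenyl member.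

Now the transition states. The charges are IAO charges and the bond orders are of Wiberg's kind, in the IAO basis, at B3LYP-D3(BJ)/def2-SVP. The transition state is early in both members. The changed group stands on N1. The bond to ask about is H1-N1, with H1-O7 beside it. At the transition state of the 3-chlorophenyl member, H1-O7 and H1-N1 are about equally far along, and at the transition state of the 2-methoxyphenyl member, H1-O7 and H1-N1 are about equally far along. The boron side comes next. B4-H4 is further along than H1-N1 at the transition state of the 3-chlorophenyl member, and at the transition state of the 2-methoxyphenyl member, H1-N1 is less advanced than B4-H4. Within the transfer of H4, B4-H4 and H4-C3 are about equally far along at the transition state of the 3-chlorophenyl member, and B4-H4 and H4-C3 are about equally far along at the transition state of the 2-methoxyphenyl member. Across the two transfers, at the transition state of the 3-chlorophenyl member, H1-O7 is less advanced than H4-C3, and at the transition state of the 2-methoxyphenyl member, H4-C3 is further along than H1-O7. Then the two members side by side: the two members are about the same in the mean share of their change in bond order that the four forming and breaking bonds have made, the charge on H1, the charge on N1, the charge on B4, the charge on H4, the charge on C3, the charge on O7 and the synchronicity, all at the transition state.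

Each member ends with `CO` beside its own boron-nitrogen product, `BN(C)c1cccc(Cl)c1` or `BN(C)c1ccccc1OC`. The reaction energy in electronic energy between the separate, relaxed molecules of the two sides at ωB97M-V/def2-TZVP//B3LYP-D3(BJ)/def2-SVP in the gas phase for the 2-methoxyphenyl member, -25.0 kcal/mol, is higher than that for the 3-chlorophenyl member, -28.4 kcal/mol. Finally, the barrier in electronic energy above the separated molecules at B3LYP-D3(BJ)/def2-SVP in the gas phase for the 3-chlorophenyl member, -5.1 kcal/mol, is lower than that for the 2-methoxyphenyl member, -3.4 kcal/mol.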